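At the reacting atoms of `COC(OC)[C:4](=[CH2:6])[O:8][B:1](C)C.[CH2:3]=[O:5]>>COC(OC)[C:4]([CH2:6][CH2:3][O:5][B:1](C)C)=[O:8]`, the drawing places a dimethoxymethyl group on C4, a terminal methylene carbon, C6, doubly bonded to C4, and two methyl groups on B1. As drawn, from left to right, this step is an aldol addition of a boron enolate to an aldehyde over a ring of six in which boron passes from the enolate's oxygen to the aldehyde's. The left side holds two molecules. One, `[CH2:6]=[C:4]([O:8][B:1](C)C)C(OC)OC`, is the enolate: C4 carries O8 by a single bond, and O8 is bonded to B1, which has three carbon-or-oxygen neighbours in all and no fourth. The other, `[CH2:3]=[O:5]`, is formaldehyde, in which C3 bears two hydrogens and is doubly bonded to O5. The right side holds one molecule, `COC(OC)[C:4](=[O:8])[CH2:6][CH2:3][O:5][B:1](C)C`, a ketone whose carbonyl carbon C4 is flanked by the dimethoxymethyl group and by a chain of two methylene carbons, C6 and C3. That chain ends in O5, which carries B1 with its two methyl groups. On the product side, C6-C3 is a new bond, joining the two methylene carbons. B1-O5 is also a new bond, and O8-B1 is gone. C4-O8 rises to a double bond. C6-C4 drops to a single bond, and O5-C3 drops to a single bond. All energies are electronic energies in the gas phase; the two levels differ in how the energy is computed, not in the structures: the geometries are those of B3LYP-D3(BJ)/def2-SVP; each reaction energy is taken between the separate, relaxed molecules of the two sides. The reaction energy of this step is -33.4 kcal/mol at M06-2X/def2-TZVP, -34.1 kcal/mol at ωB97M-V/def2-TZVP, a shift of -0.7 kcal/mol. Among the 70 steps counted for this class, the same change of level shifts the reaction energy by -0.8 kcal/mol in the median, by -1.3 kcal/mol to -0.2 kcal/mol in eight of ten; this step, one of those counted, lies inside that span. For a further step in this class, take 0.8 kcal/mol off the value at M06-2X/def2-TZVP, and the result estimates that step's reaction energy at ωB97M-V/def2-TZVP; 0.6 kcal/mol is the margin, as far as that span reaches from the median; the margin tells how well the one level can stand in for the other in this class, not how accurate either is; 0.6 kcal/mol of margin on a median of 0.8 kcal/mol is more than half: what carries to a further step is the direction of the shift more than its size. Worked on this step, -33.4 kcal/mol less 0.8 kcal/mol makes -34.2 kcal/mol, where ωB97M-V/def2-TZVP gives -34.1 kcal/mol; the two values lie 0.1 kcal/mol apart, inside the margin; taken over unchanged, the value at M06-2X/def2-TZVP would lie 0.7 kcal/mol from the one at ωB97M-V/def2-TZVP.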